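`C[C:7]1(C)[O:4][CH:2]=[C:5]1C1CCCC1`

How far does O4-C7 have to stretch before the ring gives way? The step as drawn runs `C[C:7]1(C)[O:4][CH:2]=[C:5]1C1CCCC1>>C[C:7](C)=[C:5](C1CCCC1)[CH:2]=[O:4]`.

The step drawn here, read from left to right, is a four-electron ring opening of a 2H-oxete.

Start with the drawing. The reactant holds a four-membered ring. Its members are C7, O4, C2 and C5. C7 carries two methyl groups, C5 carries the cyclopentyl group, and C2 carries one hydrogen. One bond breaks, O4-C7, and no new pair of atoms is joined. The rest of the change lies in the bonds that stay: O4-C2 rises to a double bond, C5-C7 rises to a double bond, and C2-C5 drops to a single bond. Three things have to be known. How much of the breaking bond survives at the saddle point? How do the three remaining ring bonds stand there? Does either end of the breaking bond take on charge as it parts?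

By bond order is meant the Wiberg bond order in the IAO basis, by charge the IAO charge, at B3LYP-D3(BJ)/def2-SVP. The calculation starts from O4-C7 measuring 1.49 Å at the reactant end of the path and reaches O4-C7 measuring 2.09 Å at the transition state. That stretched structure has O4-C7 with a bond order of 0.42, and O4-C7 has covered 57% of the way to its product bond order. The remaining ring bonds at that point appear as O4-C2 with a bond order of 1.39, C5-C7 with a bond order of 1.19 and C2-C5 with a bond order of 1.48.

Now the two ends of the breaking bond. The oxygen end goes from O4 with a charge of -0.39 e at the reactant end of the path to O4 with a charge of -0.47 e at the transition state. The carbon end goes from C7 with a charge of 0.26 e at the reactant end of the path to C7 with a charge of 0.26 e at the transition state.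

Where does this point lie between reactant and product, and is anything else met on the way? The transition state is central, and the path has a single stage.

How high is the pass? Unless something else is named, barriers are counted from the minimum at the reactant end of the path and given in electronic energy, in the gas phase, at ωB97M-V/def2-TZVP//B3LYP-D3(BJ)/def2-SVP. Crossing it takes a 30.2 kcal/mol barrier at ωB97M-V/def2-TZVP//B3LYP-D3(BJ)/def2-SVP in the gas phase, in electronic energy, above the minimum at the reactant end of the path. And where does the step end? The open-chain product stands at a -16.6 kcal/mol reaction energy at ωB97M-V/def2-TZVP//B3LYP-D3(BJ)/def2-SVP in the gas phase, in electronic energy, between the minima at the two ends of the path.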